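Six atoms moving at once in a ring: to the forecaster this was a cyclic hand-over of groups between two small molecules. The structures are `[O:6]=[CH:4]O` and `[CH3:5][CH2:7][OH:2]`, and the products are `[CH2:5]=[CH2:7]` and `O[CH:4]([OH:6])[OH:2]`. As drawn, H5 leaves the methyl carbon C5 and ends up on the carbonyl oxygen O6. The alcohol oxygen O2 moves from C7 to the carbonyl carbon C4. What stays of the alcohol is a two-carbon alkene.

The forecaster reasoned that both changes cost energy. It thought that turning the alcohol into the alkene would be costly, and it thought that giving up a strong carbonyl double bond for a carbon with three hydroxyl groups would repay too small a part of that. The forecaster concluded that the step should be endothermic, and that the transition state should therefore be late. In the forecaster's view the C7-O2 bond should by then be largely broken and stretched accordingly. The hydrogen was expected to be mostly transferred, so the forecaster pictured a short H5-O6 contact.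

For the barrier, the forecaster argued that breaking a carbon-oxygen single bond while pulling a hydrogen off an unactivated methyl carbon should be intrinsically costly. It reasoned that the extra hydroxyl group on C4 would give only mild help, and that nothing would stabilise developing charge separation without a surrounding medium. The forecaster assumed a value typical of thermal eliminations from alcohols, and it expected the six-membered ring to take something off that.

Now to what the calculation gives, beginning with geometry. For naming, partner A is `[O:6]=[CH:4]O`, which bears C4 and O6, and partner B is `[CH3:5][CH2:7][OH:2]`, which bears H5, O2, C5 and C7. At the saddle point the reacting atoms do form a ring of six atoms. The bond that lets the alkene go is C7-O2: the optimised structures have C7-O2 measuring 1.42 Å at the reactant end of the path and C7-O2 measuring 1.90 Å at the transition state. On this distance, the forecast of 2.05 Å for C7-O2 is 0.15 Å longer than the calculated value and counts as a hit. The hydrogen comes next. It starts with C5-H5 measuring 1.10 Å at the reactant end of the path, and the saddle point shows C5-H5 measuring 1.33 Å at the transition state and H5-O6 measuring 1.30 Å. The forecast of 1.22 Å for H5-O6 is 0.08 Å shorter than the calculated value and counts as a hit. The remaining new bond is found with O2-C4 measuring 1.62 Å, to be set beside O2-C4 measuring 1.41 Å at the product end of the path.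

Lengths tell only part of how far a bond has come, and bond orders tell the rest; by bond order is meant the Wiberg bond order in the IAO basis, by charge the IAO charge, at B3LYP-D3(BJ)/def2-SVP. For the two bonds being made, the bond order of O2-C4 at the transition state, 0.62, is larger than that of H5-O6, 0.37. For the two being given up, the bond order of C5-H5 at the transition state, 0.49, and that of C7-O2, 0.46, are about the same. Along the whole route along the path the bonds change in one stage, and on average the four forming and breaking bonds stand at 53% of their change in bond order at the transition state. As to where the saddle point sits between the two sides, the blind forecast that the transition state would be late does not hold: the transition state is central.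

Then the energies. A word on conventions: barriers are counted from the separated molecules; unless something else is named they are given in electronic energy, in the gas phase, at ωB97M-V/def2-TZVP//B3LYP-D3(BJ)/def2-SVP. The two sides are separated by a reaction energy in electronic energy between the separate, relaxed molecules of the two sides at ωB97M-V/def2-TZVP//B3LYP-D3(BJ)/def2-SVP in the gas phase that comes to 16.9 kcal/mol. Where the cost of reaching the saddle point lies can be read from a split into bending each molecule and letting the bent molecules interact: the 23.4 kcal/mol of electronic energy to distort partner A, the 55.9 kcal/mol of electronic energy to distort partner B and the electronic interaction energy of -21.9 kcal/mol between them add up to the barrier of 57.4 kcal/mol in electronic energy above the separated molecules at B3LYP-D3(BJ)/def2-SVP in the gas phase. Between the two molecules, the electronic distortion energy of partner B at B3LYP-D3(BJ)/def2-SVP in the gas phase, 55.9 kcal/mol, is larger than that of partner A, 23.4 kcal/mol. At the level used for the final energies, the climb comes out as a 62.5 kcal/mol barrier in electronic energy above the separated molecules at ωB97M-V/def2-TZVP//B3LYP-D3(BJ)/def2-SVP in the gas phase. Against that figure, the blind forecast of 56.0 kcal/mol for the barrier in electronic energy above the separated molecules at ωB97M-V/def2-TZVP//B3LYP-D3(BJ)/def2-SVP in the gas phase lies 6.5 kcal/mol under the calculated value.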